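`Fc1ccc([C@@H:8]2[CH2:3][CH:1]=[N:4]2)cc1>>Fc1ccc(/[CH:8]=[N:4]/[CH:1]=[CH2:3])cc1`

`C[Si](C)(C)C[C@@H:8]1[CH2:3][CH:1]=[N:4]1>>C[Si](C)(C)C/[CH:8]=[N:4]/[CH:1]=[CH2:3]`

One class holds both reactions shown: taken from left to right as drawn, either one is a four-electron ring opening of a 1-azetine.

One thing differs between the two: the group on C8, a 4-fluorophenyl group in the 4-fluorophenyl member and a (trimethylsilyl)methyl group in the (trimethylsilyl)methyl member. Left-hand side of each reaction: a four-membered ring with one carbon-nitrogen double bond, carrying the group on one ring carbon. Going round that ring: C1, C3, C8, N4, with the double bond between C1 and N4. Right-hand side of each: an open chain C3, C1, N4, C8, with a terminal methylene at the C3 end and the group at the C8 end. For both members, C3-C8 breaks and the ring is gone. C3-C1 rises to a double bond, N4-C8 rises to a double bond, and C1-N4 drops to a single bond. The stereocentre drawn at C8 on the left is gone on the right.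

The changed group sits directly on C8 on both sides, and C8 is an atom whose bonds change. In the 4-fluorophenyl member, the atom attached to C8 is a carbon of the benzene ring, with fluorine at the para position of that ring. In the (trimethylsilyl)methyl member, the atom attached to C8 is a methylene carbon, and silicon with its three methyl groups stands on that methylene, two bonds from C8.

Either member's reaction energy is a difference between the reactant and the product, each at its lowest located minimum: right-hand side less left-hand side; in the solvent model no structure is relaxed again: reactants and products stand as optimised in the gas phase; neither the kind of energy nor the level changes: each number is an electronic reaction energy at B3LYP-D3(BJ)/def2-SVP; two reaction energies within 1.0 kcal/mol of each other are too close to call; otherwise the more negative one is named as the lower.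

In the gas phase the 4-fluorophenyl member shows a reaction energy of -16.2 kcal/mol, the (trimethylsilyl)methyl member one of -12.1 kcal/mol, so that the 4-fluorophenyl member lies 4.1 kcal/mol lower.

For the reaction energy in a conductor-like polarizable continuum model of toluene the calculation returns -15.7 kcal/mol for the 4-fluorophenyl member and -12.3 kcal/mol for the (trimethylsilyl)methyl member; the difference comes to 3.4 kcal/mol, and the lower value belongs to the 4-fluorophenyl member.

On paper, the (trimethylsilyl)methyl member's reaction forwards and the 4-fluorophenyl member's backwards add up to an exchange, whose energy is the (trimethylsilyl)methyl member's reaction energy less the 4-fluorophenyl member's.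

As the medium changes, the 4-fluorophenyl member's reaction energy shifts by +0.5 kcal/mol, the (trimethylsilyl)methyl member's by -0.2 kcal/mol; the difference between the two changes by 0.7 kcal/mol, from +4.1 kcal/mol to +3.4 kcal/mol.

The count for this class covers 313 pairs built from 264 reactions: one reaction energy shifts by 0.5 kcal/mol and a pair's difference by 0.2 kcal/mol (median sizes); in eight pairs out of ten the difference changes by 0.5 kcal/mol at most; ranking is possible in the gas phase for 232 pairs: in the conductor-like model of toluene the ranking comes out the same in 225, opposite in none, too close to call in 7; the pairs counted for the class include this pair.

For one more pair from the class, carry the difference in the gas phase over unchanged; eight times out of ten the difference in the conductor-like model of toluene lies within 0.5 kcal/mol of that; the lower member stays the lower in 225 of 232 pairs that can be ranked; single reaction energies are shifted at least twice as much, 0.5 kcal/mol against 0.2 kcal/mol in the median; the accuracy of the continuum model is not what these counts test.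

Held against that rule, this pair's difference changes by 0.7 kcal/mol, outside the rule's 0.5 kcal/mol; the 4-fluorophenyl member stays the lower member, in the gas phase and in the conductor-like model of toluene.

How often such an estimate holds was counted on some computed cases of the class; for further cases it may hold less often.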